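`O=C1CC[N+:6](=[CH2:5])[N-:2]1.Fc1cccc(C[C:9]#[CH:7])c1`

C5 is a methylene end, doubly bonded to N6, the ring nitrogen with the formal positive charge. N2 carries the formal negative charge and is bonded to N6 and to the carbonyl carbon of the same five-membered ring, and two methylene groups complete that ring between the carbonyl carbon and N6. On the alkyne, C7 is the terminal carbon with its hydrogen, while C9 bears a methylene group that leads to a phenyl ring with a fluorine meta to that link. The whole step as drawn: `O=C1CC[N+:6](=[CH2:5])[N-:2]1.Fc1cccc(C[C:9]#[CH:7])c1>>O=C1CC[N:6]2[CH2:5][CH:7]=[C:9](Cc3cccc(F)c3)[N:2]12`.

The step drawn here, read from left to right, is a 1,3-dipolar cycloaddition of an azomethine imine to an alkyne.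

Two bonds form, C5-C7 and N2-C9. C5-N6 drops to a single bond and C7-C9 drops to a double bond. The product has a new five-membered ring made of N2, N6, C5, C7 and C9, and this ring shares N2 and N6 with the old one.

The saddle point and the minima on both sides were optimised at B3LYP-D3(BJ)/def2-SVP, and every other level in these notes is a single point on those geometries. How high is the barrier on the way to the two new bonds? How far does that number differ from level to level? And what happens to the reaction energy across the same levels?

For the bookkeeping, here the level is B3LYP-D3(BJ)/def2-SVP in the gas phase, energies are told in electronic energy and a barrier is measured from the complex of the two partners, save where something else is named.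

Start with the two levels that keep the functional of the geometry and change just the basis set. With the first of them, from B3LYP-D3(BJ)/def2-SVP to B3LYP-D3(BJ)/6-31G(d)//B3LYP-D3(BJ)/def2-SVP the barrier, counted from the complex of the two partners, moves by 1.0 kcal/mol: the two values count as about the same; both barriers are in electronic energy in the gas phase. With the second, from B3LYP-D3(BJ)/def2-SVP to B3LYP-D3(BJ)/def2-TZVP//B3LYP-D3(BJ)/def2-SVP the barrier, counted from the complex of the two partners, rises by 2.6 kcal/mol; both barriers are in electronic energy in the gas phase. Now the basis set stays and the functional changes: from B3LYP-D3(BJ)/def2-SVP to PBE0-D3(BJ)/def2-SVP//B3LYP-D3(BJ)/def2-SVP the barrier, counted from the complex of the two partners, falls by 1.9 kcal/mol; both barriers are in electronic energy in the gas phase. The last level changes both at once, and here from B3LYP-D3(BJ)/def2-SVP to ωB97X-D/6-311+G(d,p)//B3LYP-D3(BJ)/def2-SVP the barrier, counted from the complex of the two partners, rises by 4.0 kcal/mol; both barriers are in electronic energy in the gas phase.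

Those are differences, so what are the heights themselves? In the calculation, on the geometries optimised at B3LYP-D3(BJ)/def2-SVP, the saddle point's and those of the minima on both sides, the barrier in electronic energy above the complex of the two partners in the gas phase comes to 12.1 kcal/mol at B3LYP-D3(BJ)/def2-SVP, 11.1 kcal/mol at B3LYP-D3(BJ)/6-31G(d), 14.7 kcal/mol at B3LYP-D3(BJ)/def2-TZVP, 10.2 kcal/mol at PBE0-D3(BJ)/def2-SVP and 16.1 kcal/mol at ωB97X-D/6-311+G(d,p).

Now the two ends of the path, taken level by level in the same sequence. The geometry's own level comes first, with a reaction energy of -53.6 kcal/mol at B3LYP-D3(BJ)/def2-SVP in the gas phase, in electronic energy, between the minima at the two ends of the path. Next in line stands a reaction energy of -52.9 kcal/mol at B3LYP-D3(BJ)/6-31G(d)//B3LYP-D3(BJ)/def2-SVP in the gas phase, in electronic energy, between the minima at the two ends of the path. The other basis set brings a reaction energy of -46.1 kcal/mol at B3LYP-D3(BJ)/def2-TZVP//B3LYP-D3(BJ)/def2-SVP in the gas phase, in electronic energy, between the minima at the two ends of the path. The change of functional brings a reaction energy of -63.4 kcal/mol at PBE0-D3(BJ)/def2-SVP//B3LYP-D3(BJ)/def2-SVP in the gas phase, in electronic energy, between the minima at the two ends of the path. The last entry in these notes is a reaction energy of -53.5 kcal/mol at ωB97X-D/6-311+G(d,p)//B3LYP-D3(BJ)/def2-SVP in the gas phase, in electronic energy, between the minima at the two ends of the path.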